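Bonds to make and break, from the drawing `C[N:1]=[N+:9]=[N-:8].CC(=O)O[C:6]1=[CH:4]CCC1>>CC(=O)O[C@:6]12CCC[C@H:4]1[N:8]=[N:9][N:1]2C`: N1-C6 and N8-C4 are new, and no bond is lost. As drawn, from left to right, this step is a 1,3-dipolar cycloaddition of an azide to an alkene. On the left stands methyl azide, `C[N:1]=[N+:9]=[N-:8]`, a chain of three nitrogens with the methyl group on N1, a formal plus charge on N9 and a formal minus charge on N8. Its partner, `CC(=O)O[C:6]1=[CH:4]CCC1`, is an enol acetate built on a five-membered carbon ring. The acetate oxygen is attached at C6, and C4 carries one hydrogen. Three methylene groups link C4 round to C6. N1-N9 drops to a single bond, and C6-C4 drops to a single bond. The product, `CC(=O)O[C@:6]12CCC[C@H:4]1[N:8]=[N:9][N:1]2C`, is one molecule with no formal charges and two rings that share the C6-C4 edge: the carbon ring of the alkene and a new five-membered ring of C6, C4, N8, N9 and N1. The methyl-bearing N1 is attached to the carbon with the acetate oxygen, and N8 to the carbon with the hydrogen. C6 and C4 are both drawn as stereocentres. All energies are electronic energies in the gas phase; a reaction energy is the difference between the separate, relaxed molecules of the two sides; one set of geometries, optimised at B3LYP-D3(BJ)/def2-SVP, serves both levels. From B3LYP-D3(BJ)/def2-SVP to B3LYP-D3(BJ)/def2-TZVP this step's reaction energy goes from -35.0 kcal/mol to -27.8 kcal/mol: a shift of +7.2 kcal/mol. For this class (636 counted steps), the median shift is +6.8 kcal/mol, with eight of ten between +6.1 kcal/mol and +8.1 kcal/mol; this step, one of those counted, lies inside that span. For a further step in this class, add 6.8 kcal/mol to the value at B3LYP-D3(BJ)/def2-SVP, and the result estimates its reaction energy at B3LYP-D3(BJ)/def2-TZVP, usually to within 1.3 kcal/mol, as far as that span reaches from the median; that margin is on the change of level alone. For this step the rule yields -35.0 kcal/mol plus 6.8 kcal/mol, that is -28.2 kcal/mol, against -27.8 kcal/mol at B3LYP-D3(BJ)/def2-TZVP, 0.4 kcal/mol away, inside the margin.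

How often such an estimate holds was counted on some computed cases of the class; for further cases it may hold less often.

With the geometries unchanged, a better level, ωB97M-V/def2-TZVP, gives this step a reaction energy of -38.7 kcal/mol.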